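Bonds to track in `O=C1CC[N+:9](=[CH2:1])[N-:3]1.C[C:7]#[C:5]c1cc(F)cc(F)c1>>C[C:7]1=[C:5](c2cc(F)cc(F)c2)[N:3]2C(=O)CC[N:9]2[CH2:1]1`: C1-C7 has to form and N3-C5 has to form. Nothing is drawn as breaking outright, but C1-N9 drops to a single bond, and C7-C5 goes from the drawn triple bond to a double bond. Quick map of the atoms: C1 is the methylene end on N9, and N9 carries the formal plus charge while N3 carries the formal minus charge. In the alkyne, C5 bears the difluorophenyl ring and C7 bears the methyl group. The product as drawn is neutral, a bicycle of two five-membered rings sharing a nitrogen-nitrogen bond.

As drawn, from left to right, this step is a 1,3-dipolar cycloaddition of an azomethine imine to an alkyne.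

Open questions for me: how high is the climb from the complex to the saddle point? One saddle point, several honest numbers, so which number belongs to which kind of energy? And does each change of kind push the barrier up or down?

Ground rule for these notes: energies are given in electronic energy at ωB97M-V/def2-TZVP//B3LYP-D3(BJ)/def2-SVP in the gas phase and a barrier is counted from the complex of the two partners, unless something else is named.

Begin with the bare electronic energy, where the step has an 18.7 kcal/mol barrier at ωB97M-V/def2-TZVP//B3LYP-D3(BJ)/def2-SVP in the gas phase, in electronic energy, above the complex of the two partners. Now bring in zero-point energy: the calculation arrives at a 19.0 kcal/mol barrier at ωB97M-V/def2-TZVP//B3LYP-D3(BJ)/def2-SVP in the gas phase, in electronic energy with zero-point energy, above the complex of the two partners. Checked against the geometry method, the barrier, counted from the complex of the two partners, moves by 0.3 kcal/mol when electronic energy with zero-point energy takes the place of electronic energy at B3LYP-D3(BJ)/def2-SVP in the gas phase: the two values count as about the same.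

Next stop is enthalpy. The enthalpy of activation is the enthalpy difference between the saddle point and the starting minimum, which means the electronic energy difference with the zero-point and thermal terms included. For this step that comes to a 17.9 kcal/mol barrier at ωB97M-V/def2-TZVP//B3LYP-D3(BJ)/def2-SVP in the gas phase, in enthalpy, above the complex of the two partners. Again on the geometry method, the barrier, counted from the complex of the two partners, moves by 0.8 kcal/mol when enthalpy takes the place of electronic energy at B3LYP-D3(BJ)/def2-SVP in the gas phase: the two values count as about the same.

Free energy is the next kind to note down, taken with the harmonic treatment, and the step then has a 23.5 kcal/mol barrier at ωB97M-V/def2-TZVP//B3LYP-D3(BJ)/def2-SVP in the gas phase, in free energy (harmonic, 1 atm), above the complex of the two partners. Treating the low modes after Grimme gives a 21.2 kcal/mol barrier at ωB97M-V/def2-TZVP//B3LYP-D3(BJ)/def2-SVP in the gas phase, in free energy (low modes after Grimme, 1 atm), above the complex of the two partners.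

Last switch: the standard state. The two free energies come out as a 23.5 kcal/mol barrier at ωB97M-V/def2-TZVP//B3LYP-D3(BJ)/def2-SVP in the gas phase, in free energy (harmonic, 1 M), above the complex of the two partners and a 21.2 kcal/mol barrier at ωB97M-V/def2-TZVP//B3LYP-D3(BJ)/def2-SVP in the gas phase, in free energy (low modes after Grimme, 1 M), above the complex of the two partners.

Where does the step lead? The geometry method returns a reaction energy of -47.8 kcal/mol at B3LYP-D3(BJ)/def2-SVP in the gas phase, in electronic energy, between the minima at the two ends of the path. The path ends on a reaction energy of -48.6 kcal/mol at ωB97M-V/def2-TZVP//B3LYP-D3(BJ)/def2-SVP in the gas phase, in electronic energy, between the minima at the two ends of the path.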